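What has to happen to the bonds in `O=Cc1ccc([CH2:8][c:2]2[n:3][o:9][c:1](=O)[o:4]2)cc1>>O=Cc1ccc([CH2:8][N:3]=[C:2]=[O:4])cc1.O=[C:1]=[O:9]`, and what is each molecule on the two sides?

The one bond to be made is C8-N3, and the bonds to be broken are C8-C2, N3-O9 and C1-O4. The step drawn here, read from left to right, is a loss of carbon dioxide from a dioxazolone to an isocyanate (the Lossen type).

On the left stands a single molecule, a benzene ring with two groups para to each other. One group is a formyl group, the aldehyde, and none of its atoms carries a label. The other is a methylene that bears a five-membered ring. That methylene carbon is C8, with two hydrogens and the benzene ring as neighbours, and its fourth bond goes to C2. Walking round the ring from C2, you meet N3, O9, C1 and O4, and O4 closes back onto C2. C2 has no hydrogen, and its three neighbours are C8, N3 and O4. C1 has no hydrogen either: it is bonded to the two ring oxygens O9 and O4 and carries a carbonyl oxygen outside the ring.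

On the right stand two molecules. One is the isocyanate, where a chain runs out from the benzene ring through C8 to N3, C2 and O4. The other is carbon dioxide, made of C1, O9 and the carbonyl oxygen of C1. C8 passes from C2 to N3, so the methylene carbon now has nitrogen as its neighbour in place of carbon. C2-O4 rises to a double bond, and O4 is a terminal oxygen. O9-C1 also rises to a double bond, and O9 is a terminal oxygen too.

Only the level of the energy changes: the geometries are those of B3LYP-D3(BJ)/def2-SVP; all energies are electronic energies in the gas phase; a reaction energy is the difference between the separate, relaxed molecules of the two sides. At B3LYP-D3(BJ)/def2-SVP this step's reaction energy is -38.9 kcal/mol; at ωB97M-V/def2-TZVP it is -35.6 kcal/mol; the shift is +3.3 kcal/mol. Among the 256 steps counted for this class, the shift has a median of +3.1 kcal/mol, eight of ten from +2.8 kcal/mol to +3.5 kcal/mol; this step, one of those counted, lies inside that span. On a further step of the class, the class's rule gives its reaction energy at ωB97M-V/def2-TZVP as the one at B3LYP-D3(BJ)/def2-SVP plus 3.1 kcal/mol, usually to within 0.4 kcal/mol (how far the span above reaches from its median); that margin is on the change of level alone. This step by the rule: -38.9 kcal/mol plus 3.1 kcal/mol comes to -35.8 kcal/mol; the calculation at ωB97M-V/def2-TZVP has -35.6 kcal/mol, a gap of 0.2 kcal/mol, inside the margin.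

How often such an estimate holds was counted on some computed cases of the class; for further cases it may hold less often.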